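`COC(=O)[C:2]1=[CH:3][C@@H:5]2C[C@H](c3ccco3)[C@H:9]1[O:1][C:4]2=O`

The bonds to settle are C5-C4, C9-O1, C5-C3, C2-C9, O1-C4 and C3-C2, read from the labels of this reaction: `COC(=O)[C:2]1=[CH:3][C@@H:5]2C[C@H](c3ccco3)[C@H:9]1[O:1][C:4]2=O>>COC(=O)[C:2]1=[CH:9][C@@H](c2ccco2)C[CH:5]=[CH:3]1.O=[C:4]=[O:1]`.

As drawn, from left to right, this step is a retro-Diels-Alder loss of carbon dioxide from the bicyclic adduct of a 2-pyrone and an alkene.

What stands on the left? The reactant is a bicycle: a six-membered carbocycle spanned by a lactone bridge. C5 and C9 are its bridgeheads, each with one hydrogen. The lactone bridge runs from C9 through the ring oxygen O1 to the carbonyl carbon C4, and from there to C5. A second bridge joins C5 to C9 through a methylene group and a carbon that carries a furan ring, attached at the position next to the furan oxygen. The third bridge is the double bond C3-C2, with one hydrogen on C3 and a methyl ester group on C2.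

What stands on the right? There are two molecules. One is carbon dioxide, in which C4 lies between O1 and the oxygen of the lactone carbonyl. The other is a cyclohexadiene whose two double bonds are conjugated, with the ester on an inner carbon of the diene, C2.

Which bonds are gone, and which are new? C5-C4 breaks and C9-O1 breaks. No bond joins two atoms that were unbonded on the left. C5-C3 rises to a double bond, C2-C9 rises to a double bond, and O1-C4 rises to a double bond. C3-C2 drops to a single bond.

What becomes of the bridgeheads? C5 and C9 are drawn as stereocentres on the left and as alkene carbons on the right.

The comparison is of electronic energies in the gas phase; the geometries come from B3LYP-D3(BJ)/def2-SVP and stay the same at both levels; reaction energies are differences between the separate, relaxed molecules of the two sides. The reaction energy of this step is -2.6 kcal/mol at M06-2X/def2-TZVP, -0.6 kcal/mol at ωB97M-V/def2-TZVP; that is a shift of +2.0 kcal/mol. In this class, with 384 steps counted, the same change of level shifts the reaction energy by +1.8 kcal/mol in the median, by +1.4 kcal/mol to +2.4 kcal/mol in eight of ten; among those counted, this step lies inside that span. As to a further step of the class, its reaction energy at M06-2X/def2-TZVP plus 1.8 kcal/mol stands for the one at ωB97M-V/def2-TZVP, give or take 0.6 kcal/mol, as far as that span reaches from the median; what the margin covers is the shift's spread among the counted steps, not the error of either level. On this step: -2.6 kcal/mol plus 1.8 kcal/mol gives -0.8 kcal/mol; at ωB97M-V/def2-TZVP the calculation gives -0.6 kcal/mol; the two values lie 0.2 kcal/mol apart, inside the margin.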